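`N#Cc1ccc([N:4]=[N+:1]=[N-:9])cc1.C/[CH:3]=[CH:2]\[N+](=O)[O-]`

Five atoms make the ring to watch here: N4, N1 and N9 of the azide, and C2 and C3 of the alkene. The step as drawn is `N#Cc1ccc([N:4]=[N+:1]=[N-:9])cc1.C/[CH:3]=[CH:2]\[N+](=O)[O-]>>C[C@H:3]1[N:9]=[N:1][N:4](c2ccc(C#N)cc2)[C@H:2]1[N+](=O)[O-]`. The step drawn here, read from left to right, is a 1,3-dipolar cycloaddition of an azide to an alkene.

What I want from a drawing like this is a map of who joins whom. On the left, the azide chain hangs from a benzene ring through N4, and that benzene ring carries a cyano group opposite the azide. In the alkene, C2 bears the nitro group and C3 bears the methyl group. Two bonds form, N4-C2 and N9-C3. The carbon with the nitro group, C2, ends up on N4, the nitrogen that carries the benzene ring. The carbon with the methyl group, C3, ends up on N9, the outer end of the azide chain. N1, the middle nitrogen, takes on no new partner and stays bonded to N4 and N9. C2 and C3 stay joined to one another, and C2-C3 drops to a single bond. N4-N1 drops to a single bond too. On the right, the new ring holds N4, N1, N9, C3 and C2, with the benzene ring on N4. The cyano group and the nitro group come through the drawing unchanged. That settles the connections. Heights and positions along the path have to come from the calculation.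

Unless something else is named, an energy here is an electronic energy at B3LYP-D3(BJ)/def2-SVP in the gas phase and a barrier is counted from the complex of the two partners. Charges are IAO charges and bond orders are Wiberg bond orders in the IAO basis.

Start with N4-C2 and N9-C3. 27% of the way along the stretch of the path in which the bonds change, the electronic energy at B3LYP-D3(BJ)/def2-SVP in the gas phase lies 17.5 kcal/mol above the complex of the two partners; N4-C2 measures 2.33 Å (bond order 0.15), N9-C3 measures 2.21 Å (0.21).

Where on the way to N4-C2 and N9-C3 does the transition state lie? The transition state lies at 45% of the stretch of the path in which the bonds change.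

How far have N4-C2 and N9-C3 come at that point? At the transition state the two forming bonds stand, on average, at 38% of their change in bond order; under 40% counts as early and over 60% as late, so it is early; the per cent of the stretch measures something else, the place on the way.

How high does the transition state with its ring of N4, N1, N9, C3 and C2 stand? The calculation gives a 20.7 kcal/mol barrier at B3LYP-D3(BJ)/def2-SVP in the gas phase, in electronic energy, above the complex of the two partners. Beside it stands a 24.4 kcal/mol barrier at ωB97M-V/def2-TZVP//B3LYP-D3(BJ)/def2-SVP in the gas phase, in electronic energy, above the complex of the two partners.

Back to N4-C2 and N9-C3. 97% of the way along the stretch of the path in which the bonds change, the electronic energy at B3LYP-D3(BJ)/def2-SVP in the gas phase lies 7.9 kcal/mol below the complex of the two partners; N4-C2 measures 1.55 Å (bond order 0.92), N9-C3 measures 1.50 Å (0.96).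

The point at 97% of that stretch is not the path's end: its energy stands 13.9 kcal/mol above the minimum at the product end of the path. The step comes out with a reaction energy of -21.8 kcal/mol at B3LYP-D3(BJ)/def2-SVP in the gas phase, in electronic energy, between the minima at the two ends of the path.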